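Notes to self on the nitrone plus acrolein cycloaddition, `CC(=O)/[CH:3]=[N+:5](/C)[O-:7].O=C[CH:1]=[CH2:9]>>CC(=O)[C@H:3]1[N:5](C)[O:7][CH2:9][C@@H:1]1C=O`. Start with what sits on the reacting atoms. In `CC(=O)/[CH:3]=[N+:5](/C)[O-:7]` the carbon C3 carries an acetyl group, N5 carries a methyl group and the formal positive charge, and O7 carries the formal negative charge. In `O=C[CH:1]=[CH2:9]` the carbon C1 bears the formyl group, while C9 is the plain methylene end. C3-C1 forms and O7-C9 forms, which closes a ring. In the product `CC(=O)[C@@H]1[C@@H](C=O)CON1C` acetyl and formyl groups stand on neighbouring ring carbons. The reacting atoms make a ring of five at the transition state, and its shape is endo.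

The forecaster reasoned that the acetyl group should make the nitrone a poorer donor. It reasoned that acrolein is also electron-poor, so that the pairing of the partners would be imperfect. A barrier above that of a simple nitrone with an activated alkene was therefore expected. For the reaction energy, the forecaster argued that trading two pi bonds for two sigma bonds should release energy. It thought that losing the conjugation with both carbonyl groups would trim this gain.

Convention for everything below: energies are given in electronic energy at ωB97M-V/def2-TZVP//B3LYP-D3(BJ)/def2-SVP in the gas phase, unless something else is named, and a barrier is counted from the separated molecules. For the saddle point the calculation gives a 6.8 kcal/mol barrier in electronic energy above the separated molecules at ωB97M-V/def2-TZVP//B3LYP-D3(BJ)/def2-SVP in the gas phase. On the barrier height, the blind forecast of 16.0 kcal/mol for the barrier in electronic energy above the separated molecules at ωB97M-V/def2-TZVP//B3LYP-D3(BJ)/def2-SVP in the gas phase came out 9.2 kcal/mol too high. The whole step comes with a reaction energy of -31.0 kcal/mol in electronic energy between the separate, relaxed molecules of the two sides at ωB97M-V/def2-TZVP//B3LYP-D3(BJ)/def2-SVP in the gas phase. The blind forecast of -26.0 kcal/mol for the reaction energy in electronic energy between the separate, relaxed molecules of the two sides at ωB97M-V/def2-TZVP//B3LYP-D3(BJ)/def2-SVP in the gas phase came out 5.0 kcal/mol too high.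

Now the kinds of energy, same saddle point throughout. Zero-point energy is the vibrational energy that a molecule keeps even in its lowest vibrational state. Including it leaves an 8.5 kcal/mol barrier in electronic energy with zero-point energy above the separated molecules at ωB97M-V/def2-TZVP//B3LYP-D3(BJ)/def2-SVP in the gas phase. The enthalpy version is a 7.8 kcal/mol barrier in enthalpy above the separated molecules at ωB97M-V/def2-TZVP//B3LYP-D3(BJ)/def2-SVP in the gas phase. Next in line is a 21.6 kcal/mol barrier in free energy (harmonic, 1 atm) above the separated molecules at ωB97M-V/def2-TZVP//B3LYP-D3(BJ)/def2-SVP in the gas phase. Treating the low modes differently yields a 21.8 kcal/mol barrier in free energy (low modes after Grimme, 1 atm) above the separated molecules at ωB97M-V/def2-TZVP//B3LYP-D3(BJ)/def2-SVP in the gas phase. Changing the standard state of the harmonic number, I get a 19.7 kcal/mol barrier in free energy (harmonic, 1 M) above the separated molecules at ωB97M-V/def2-TZVP//B3LYP-D3(BJ)/def2-SVP in the gas phase.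

Finally the starting point of the count. The two partners form a complex on the way to the saddle point, and from that zero the computed climb is a 12.5 kcal/mol barrier in electronic energy above the complex of the two partners at ωB97M-V/def2-TZVP//B3LYP-D3(BJ)/def2-SVP in the gas phase. The free energy counted the same way is a 15.3 kcal/mol barrier in free energy (harmonic, 1 M) above the complex of the two partners at ωB97M-V/def2-TZVP//B3LYP-D3(BJ)/def2-SVP in the gas phase. As to the distance between the two zeros, counted from the complex of the two partners the barrier in electronic energy at B3LYP-D3(BJ)/def2-SVP in the gas phase is 8.6 kcal/mol higher than counted from the separated molecules. The depth of the complex is no sharp number here: in a double-zeta basis close partners borrow each other's basis functions, and that lowers both the complex and the transition state by a few kcal/mol against the separated molecules.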